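Start with the bonds to be made and broken, and read them off the reaction as drawn: `C[SiH:2](C)[CH2:9][C:8](c1c(F)c(F)c(F)c(F)c1F)=[O:5]>>C[SiH:2](C)[O:5][C:8](c1c(F)c(F)c(F)c(F)c1F)=[CH2:9]`. As drawn, from left to right, this step is a 1,3-shift of a silyl group from carbon to oxygen.

The new bond is Si2-O5, and the bond that breaks is Si2-C9. Between these two ends lies the carbon chain that has to reorganise its bonding: C9-C8 rises to a double bond, and C8-O5 drops to a single bond.

The starting molecule is `C[SiH:2](C)[CH2:9][C:8](=[O:5])c1c(F)c(F)c(F)c(F)c1F`, a ketone with a silicon atom on the carbon next to the carbonyl group. Look at each reacting atom in turn. Si2 has four partners: two methyl groups, one hydrogen and C9. C9 is a methylene carbon, with two hydrogens, and it links Si2 to C8. C8 is the carbonyl carbon: it is joined to C9, double-bonded to O5, and it bears a pentafluorophenyl group. That group has a fluorine on each of its five free ring positions. O5 is the carbonyl oxygen, and its one partner is C8. The methyl groups, the hydrogen on silicon and the fluorinated ring stand outside the list of changing bonds, and they appear unchanged on both sides of the drawing.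

The product is `[CH2:9]=[C:8]([O:5][SiH:2](C)C)c1c(F)c(F)c(F)c(F)c1F`, a silyl enol ether. What is new in it is the silicon-oxygen link and the carbon-carbon double bond: O5 now bears Si2 as well as C8, and C9 is a methylene end on C8.

Counted from the reactant at its lowest located minimum; in this class one molecule passes through the saddle point; all at B3LYP-D3(BJ)/def2-SVP in the gas phase, the geometries and harmonic frequencies too. The energy that vibrations keep at absolute zero, the zero-point energy, differs between starting point and saddle point: that difference is added. 36.3 kcal/mol in electronic energy, 35.3 kcal/mol with zero-point energy: a correction of -1.0 kcal/mol. Four in five of 135 counted reactions of the class show a correction from -1.2 kcal/mol to -0.8 kcal/mol, median -1.0 kcal/mol. What to try on a further reaction of the class: take off 1.0 kcal/mol, allow a margin of 0.2 kcal/mol; at least four cases in five stayed inside that. For this reaction the median correction gives 35.3 kcal/mol, the computed barrier 35.3 kcal/mol: a gap of 0.0 kcal/mol, inside the margin.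

How often such an estimate holds was counted on some computed cases of the class; for further cases it may hold less often.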